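Both reactants are built on the same skeleton. In the amino member, `C/[N:6]=[C:5](\O)[CH2:7][C:9](N)=O`, and in the hydroxy member, `C/[N:6]=[C:5](\O)[CH2:7][C:9](=O)O`, C5 bears a hydroxy group, a double bond to N6 and the methylene carbon C7. N6 bears a methyl group, and C7 is joined to the carbonyl carbon C9. The two differ only in the group on C9, amino in one and hydroxy in the other. C9 is itself a reacting atom: it gains one bond and loses another.

What has to happen can be read from the labelled reaction of the amino member, `C/[N:6]=[C:5](\O)[CH2:7][C:9](N)=O>>C[N:6]([C:9](N)=O)[C:5](O)=[CH2:7]`. C9-N6 forms and C7-C9 breaks. C7-C5 rises to a double bond and C5-N6 drops to a single bond. The carbonyl carbon thus moves from C7 to N6, giving `C=C(O)N(C)C(N)=O` in one member and `C=C(O)N(C)C(=O)O` in the other. At the transition state the reacting atoms form a ring of four atoms.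

What should a change on C9 do to this step? The forecaster judged that the electrophilicity of C9 toward N6 would be decisive. It reasoned that lone-pair donation from the amino group would deactivate the carbonyl. It also reasoned that losing this conjugation would be costly as C9 turned tetrahedral. The forecaster thought that oxygen would donate more weakly than nitrogen. It concluded that the hydroxy member should have the lower barrier. It expected the gap to reflect the difference in electrophilicity between an acid and an amide.

The level is ωB97M-V/def2-TZVP//B3LYP-D3(BJ)/def2-SVP in the gas phase and the energies are given in electronic energy, unless something else is named; a barrier is counted from the minimum at the reactant end of the path. The blind forecast that the hydroxy member would have the lower barrier holds: the barrier in electronic energy above the minimum at the reactant end of the path at ωB97M-V/def2-TZVP//B3LYP-D3(BJ)/def2-SVP in the gas phase for the hydroxy member, 47.4 kcal/mol, is lower than that for the amino member, 54.8 kcal/mol. As to the size of the gap, the blind forecast of 3.0 kcal/mol for the gap by which the hydroxy member would lie below the other, both barriers taken in electronic energy above the minimum at the reactant end of the path at ωB97M-V/def2-TZVP//B3LYP-D3(BJ)/def2-SVP in the gas phase, came out 4.4 kcal/mol too small.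

What separates the two members on the energy scale? Going from the amino member to the hydroxy member, the barrier in electronic energy above the minimum at the reactant end of the path at ωB97M-V/def2-TZVP//B3LYP-D3(BJ)/def2-SVP in the gas phase of the hydroxy member lies 7.4 kcal/mol below that of the amino member.

Now the transition states themselves. The charges are IAO charges and the bond orders are of Wiberg's kind, in the IAO basis, at B3LYP-D3(BJ)/def2-SVP. The group that was changed stands on C9. The next bond to ask about is the forming one, C9-N6. C9-N6 at the transition state of the amino member, 1.60 Å, is longer than that bond at the transition state of the hydroxy member, 1.53 Å.

What charge sits on the atom that carries the change? The charge on C9 at the transition state of the amino member, 0.48 e, is more negative than that at the transition state of the hydroxy member, 0.55 e.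

And the bond that breaks, with the other reacting atoms? The two members are about the same in the C7-C9 distance, the charge on C7 and the charge on N6, all at the transition state.

How far has each bond come within its own member? In the amino member's saddle point, C9-N6 is further along than C7-C9 at the transition state of the amino member. The other member can be read the same way: at the transition state of the hydroxy member, C9-N6 is further along than C7-C9.

Where on the path does the saddle point stand? The transition state is central in both members.

Where does each step end? The reaction energy in electronic energy between the minima at the two ends of the path at ωB97M-V/def2-TZVP//B3LYP-D3(BJ)/def2-SVP in the gas phase for the amino member, 6.5 kcal/mol, is higher than that for the hydroxy member, 2.6 kcal/mol.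

Does the C9-N6 distance at the transition state go along with the barrier here?

In this pair the lower barrier in electronic energy above the minimum at the reactant end of the path at ωB97M-V/def2-TZVP//B3LYP-D3(BJ)/def2-SVP in the gas phase goes with the shorter C9-N6 distance at the transition state.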